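Which bond moves first in this step? I begin with the drawing: `C[C:8](C)=[O+:3][O-:4].Fc1cccc(C[NH2:1])c1>>C[C:8](C)([O:3][OH:4])[NH:1]Cc1cccc(F)c1`.

As drawn, from left to right, this step is an addition of an N-H bond across a carbonyl oxide.

Partner A is `C[C:8](C)=[O+:3][O-:4]`, which bears O3, O4 and C8, and partner B is `[NH2:1]Cc1cccc(F)c1`, which bears N1 and H1.

Now I read the left side atom by atom. C8 carries two methyl groups and a double bond to O3. O3 bears the formal plus charge and is joined to O4, which bears the formal minus charge. N1 carries H1 and sits on a methylene. That methylene stands on a six-membered ring, with fluorine meta to it.

Next I read the right side. C8 now holds O3, N1 and the two methyl groups. O4 carries the former H1. I count the drawn changes: two bonds form, C8-N1 and O4-H1, and one breaks, N1-H1. C8-O3 drops to a single bond.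

That leaves me with three questions. Does N1 reach C8 while H1 still sits on N1? Which partner gives electrons? What does it cost to bend each partner into shape?

I go to the saddle point and take the geometry. The optimised structure has C8-N1 at 2.11 Å and O4-H1 at 1.87 Å and N1-H1 at 1.04 Å at the transition state. I need the two ends of the path beside these. The path opens with N1-H1 measuring 1.03 Å at the reactant end of the path. It closes with C8-N1 measuring 1.46 Å at the product end of the path and O4-H1 measuring 0.99 Å.

Lengths alone leave the progress of each bond open, so I turn to bond orders. Here bond orders are Wiberg bond orders in the IAO basis and charges are IAO charges, at B3LYP-D3(BJ)/def2-SVP. C8-N1 has made 31% of its change in bond order at the transition state. For the hydrogen, O4-H1 has made 6% of its change in bond order, and N1-H1 has made 7% of its change in bond order.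

Now I can answer my opening question. Along the path C8-N1 changes before O4-H1, and along the path N1-H1 lags behind C8-N1. Along the path O4-H1 and N1-H1 change together.

Where does that place the saddle point? The saddle point is early. And how many stages are there? The path has a single stage.

Next, the electrons. In the calculation, partner B has given up 0.17 e of charge at the transition state, and partner A has taken up 0.17 e of charge at the transition state. On N1 I find a charge of -0.56 e on N1 at the reactant end of the path and a charge of -0.44 e on N1 at the transition state.

I am ready for energies, and I fix their meaning now. Unless the sentence names something else, read every energy as free energy (harmonic, 1 atm) at B3LYP-D3(BJ)/def2-TZVP on geometries from B3LYP-D3(BJ)/def2-SVP in the gas phase and every barrier as measured from the separated molecules.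

The cost of bending comes next. As computed, the electronic distortion energy of partner A at B3LYP-D3(BJ)/def2-SVP in the gas phase, 12.9 kcal/mol, is larger than that of partner B, 2.7 kcal/mol. Against this stands an electronic interaction energy of -25.2 kcal/mol between the two distorted partners at the transition state at B3LYP-D3(BJ)/def2-SVP in the gas phase.

How high is the climb? The calculation gives a barrier of 10.3 kcal/mol in free energy (harmonic, 1 atm) above the separated molecules at B3LYP-D3(BJ)/def2-TZVP//B3LYP-D3(BJ)/def2-SVP in the gas phase.

Where does the step end? It ends with a reaction energy of -20.4 kcal/mol in free energy (harmonic, 1 atm) between the separate, relaxed molecules of the two sides at B3LYP-D3(BJ)/def2-TZVP//B3LYP-D3(BJ)/def2-SVP in the gas phase. For steps of this kind the more reliable ωB97M-V/def2-TZVP puts the reaction energy about 8 kcal/mol lower than B3LYP-D3(BJ)/def2-TZVP does, which would make it about -28 kcal/mol in free energy for this step.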